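`C[C@H:8](c1ccc(Br)cc1)/[CH:5]=[CH:2]\[CH:6]=[CH2:9]`

C8 carries a methyl group, a para-bromophenyl ring and the hydrogen H8, and it is joined to C5 of a diene whose double bonds are C5-C2 and C6-C9, with a methylene end at C9. As drawn, the reaction is `C[C@H:8](c1ccc(Br)cc1)/[CH:5]=[CH:2]\[CH:6]=[CH2:9]>>C/[C:8](c1ccc(Br)cc1)=[CH:5]\[CH:2]=[CH:6]/[CH3:9]`. As drawn, from left to right, this step is a [1,5]-sigmatropic hydrogen shift. H8-C8 breaks and H8-C9 forms. In the drawing C8-C5 rises to a double bond, as does C2-C6, and C5-C2 drops to a single bond, as does C6-C9.

From these structures one would expect a comparatively weak bond to the hydrogen on the tertiary benzylic C8. The forecaster reasoned that the aryl ring should stabilise radical-like character developing at C8. The forecaster judged that these effects would bring the barrier below that of the unsubstituted parent system. The forecaster reasoned that the product would gain aryl conjugation and a more substituted internal diene at the expense of a terminal vinyl group. It expected the reaction to be clearly downhill.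

To put energies on the step: unless something else is named, an energy here is an electronic energy at ωB97M-V/def2-TZVP on geometries from B3LYP-D3(BJ)/def2-SVP in the gas phase and a barrier is counted from the reactant at its lowest located minimum. The climb to the saddle point comes out as a 39.5 kcal/mol barrier above the reactant at its lowest located minimum, in electronic energy at ωB97M-V/def2-TZVP//B3LYP-D3(BJ)/def2-SVP in the gas phase. As to the height of that climb, the blind forecast of 32.0 kcal/mol for the barrier in electronic energy above the reactant at its lowest located minimum at ωB97M-V/def2-TZVP//B3LYP-D3(BJ)/def2-SVP in the gas phase turned out 7.5 kcal/mol too low.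

Other kinds of energy place the same saddle point differently. Zero-point energy comes first, with a 36.3 kcal/mol barrier above the reactant at its lowest located minimum, in electronic energy with zero-point energy at ωB97M-V/def2-TZVP//B3LYP-D3(BJ)/def2-SVP in the gas phase. Next the calculation offers a 35.7 kcal/mol barrier above the reactant at its lowest located minimum, in enthalpy at ωB97M-V/def2-TZVP//B3LYP-D3(BJ)/def2-SVP in the gas phase. The step then stands at a 37.6 kcal/mol barrier above the reactant at its lowest located minimum, in free energy (harmonic, 1 atm) at ωB97M-V/def2-TZVP//B3LYP-D3(BJ)/def2-SVP in the gas phase. The treatment of the low modes gives a 37.2 kcal/mol barrier above the reactant at its lowest located minimum, in free energy (low modes after Grimme, 1 atm) at ωB97M-V/def2-TZVP//B3LYP-D3(BJ)/def2-SVP in the gas phase.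

The standard state of a free energy for a dissolved species is the reference concentration at which that species is counted, and for a gas it is the reference pressure. On the concentration scale the harmonic treatment gives a 37.6 kcal/mol barrier above the reactant at its lowest located minimum, in free energy (harmonic, 1 M) at ωB97M-V/def2-TZVP//B3LYP-D3(BJ)/def2-SVP in the gas phase. The low-mode treatment on that scale gives a 37.2 kcal/mol barrier above the reactant at its lowest located minimum, in free energy (low modes after Grimme, 1 M) at ωB97M-V/def2-TZVP//B3LYP-D3(BJ)/def2-SVP in the gas phase.

The starting point of the count can also move. Taken from the reactant end of the path itself, the climb is a 36.8 kcal/mol barrier above the minimum at the reactant end of the path, in electronic energy at ωB97M-V/def2-TZVP//B3LYP-D3(BJ)/def2-SVP in the gas phase.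

Last comes where the step leads. The path has a reaction energy of -7.8 kcal/mol between the minima at the two ends of the path, in electronic energy at B3LYP-D3(BJ)/def2-SVP in the gas phase. The step shows a reaction energy of -6.2 kcal/mol between the minima at the two ends of the path, in electronic energy at ωB97M-V/def2-TZVP//B3LYP-D3(BJ)/def2-SVP in the gas phase. The calculation gives a reaction energy of -4.7 kcal/mol between the reactant and the product, each at its lowest located minimum, in electronic energy at ωB97M-V/def2-TZVP//B3LYP-D3(BJ)/def2-SVP in the gas phase. The blind forecast of -7.0 kcal/mol for the reaction energy in electronic energy between the reactant and the product, each at its lowest located minimum at ωB97M-V/def2-TZVP//B3LYP-D3(BJ)/def2-SVP in the gas phase turned out 2.3 kcal/mol too low.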